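Which of the numbers quoted for this step is its barrier, and how high is it?

Look first at the drawing: `CC[N+:1](=[CH2:8])[O-:9].FC(F)(F)[C:3]1=[CH:7]CCC1>>CC[N:1]1[CH2:8][C@@H:7]2CCC[C@:3]2(C(F)(F)F)[O:9]1`. C8 is a methylene end bonded to N1, and N1 also carries an ethyl group and O9. C3 bears the trifluoromethyl group, and C7, its neighbour in the five-membered ring, bears one hydrogen. Two bonds form, C8-C7 and O9-C3. C8-N1 drops to a single bond, and C7-C3 drops to a single bond.

The step drawn here, read from left to right, is a 1,3-dipolar cycloaddition of a nitrone to an alkene. The ring that holds the reacting double bond sits under the dipole's middle atom, and the group on that ring's reacting carbon points away from that atom.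

A forecaster seeing only these structures would expect the open methylene end to add readily. The trifluoromethyl group should lower the alkene's empty orbital and pull the barrier down. The quaternary centre growing at C3 should work against that. Positive charge developing next to the fluorinated group should also cost a little. The forecaster concluded that the barrier should lie somewhat above that of a nitrone adding to a simple terminal alkene. The forecaster reasoned that trading two pi bonds for two new single bonds should pay strongly. It expected the fused bicycle and the weak nitrogen-oxygen bond to trim that gain, and the step should still run clearly downhill.

Now to the numbers. The level is ωB97M-V/def2-TZVP//B3LYP-D3(BJ)/def2-SVP in the gas phase, the energies are given in electronic energy and a barrier is counted from the separated molecules, unless something else is named. The calculation finds a barrier of 13.3 kcal/mol at ωB97M-V/def2-TZVP//B3LYP-D3(BJ)/def2-SVP in the gas phase, in electronic energy, above the separated molecules. The blind forecast of 16.0 kcal/mol for the barrier in electronic energy above the separated molecules at ωB97M-V/def2-TZVP//B3LYP-D3(BJ)/def2-SVP in the gas phase lies 2.7 kcal/mol over the calculated value.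

That is one number among several for the same saddle point. Next comes a barrier of 14.7 kcal/mol at ωB97M-V/def2-TZVP//B3LYP-D3(BJ)/def2-SVP in the gas phase, in electronic energy with zero-point energy, above the separated molecules. The enthalpy of activation is the difference in enthalpy between the transition state and the starting molecules, the heat that must be put in at constant pressure to reach the saddle point. Here it appears as a barrier of 14.1 kcal/mol at ωB97M-V/def2-TZVP//B3LYP-D3(BJ)/def2-SVP in the gas phase, in enthalpy, above the separated molecules. The step after that brings a barrier of 28.3 kcal/mol at ωB97M-V/def2-TZVP//B3LYP-D3(BJ)/def2-SVP in the gas phase, in free energy (harmonic, 1 atm), above the separated molecules. Treating the low modes another way gives a barrier of 28.7 kcal/mol at ωB97M-V/def2-TZVP//B3LYP-D3(BJ)/def2-SVP in the gas phase, in free energy (low modes after Grimme, 1 atm), above the separated molecules. Changing the standard state leads to a barrier of 26.4 kcal/mol at ωB97M-V/def2-TZVP//B3LYP-D3(BJ)/def2-SVP in the gas phase, in free energy (harmonic, 1 M), above the separated molecules. With both changes we arrive at a barrier of 26.8 kcal/mol at ωB97M-V/def2-TZVP//B3LYP-D3(BJ)/def2-SVP in the gas phase, in free energy (low modes after Grimme, 1 M), above the separated molecules.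

Now the zero. Two partners can be counted from the separated molecules or from the complex they form. Counted from the complex of the two partners the barrier in electronic energy at B3LYP-D3(BJ)/def2-SVP in the gas phase is 8.3 kcal/mol higher than counted from the separated molecules. One caution: in a basis of this size each partner borrows the other's basis functions once the two are close, which lowers the complex and the transition state by a few kcal/mol against the separated molecules (basis-set superposition).

The calculation places the saddle point at a barrier of 18.9 kcal/mol at ωB97M-V/def2-TZVP//B3LYP-D3(BJ)/def2-SVP in the gas phase, in electronic energy, above the complex of the two partners. The same zero yields a barrier of 23.2 kcal/mol at ωB97M-V/def2-TZVP//B3LYP-D3(BJ)/def2-SVP in the gas phase, in free energy (harmonic, 1 atm), above the complex of the two partners. With the other treatment of the low modes it yields a barrier of 21.5 kcal/mol at ωB97M-V/def2-TZVP//B3LYP-D3(BJ)/def2-SVP in the gas phase, in free energy (low modes after Grimme, 1 atm), above the complex of the two partners.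

Last, where does the step lead? The geometry method gives a -23.6 kcal/mol reaction energy at B3LYP-D3(BJ)/def2-SVP in the gas phase, in electronic energy, between the minima at the two ends of the path. The step ends with a -29.2 kcal/mol reaction energy at ωB97M-V/def2-TZVP//B3LYP-D3(BJ)/def2-SVP in the gas phase, in electronic energy, between the minima at the two ends of the path. Its counterpart is a -38.5 kcal/mol reaction energy at ωB97M-V/def2-TZVP//B3LYP-D3(BJ)/def2-SVP in the gas phase, in electronic energy, between the separate, relaxed molecules of the two sides. As for the overall balance, the blind forecast of -29.0 kcal/mol for the reaction energy in electronic energy between the separate, relaxed molecules of the two sides at ωB97M-V/def2-TZVP//B3LYP-D3(BJ)/def2-SVP in the gas phase lies 9.5 kcal/mol over the calculated value.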